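As drawn, an aryl ring stands on one reacting carbon and a methylthio group on another: `Fc1ccccc1[C:9]#[N+:3][S-:7].CS[CH:6]=[CH2:2]>>CS[C@H:6]1[S:7][N:3]=[C:9](c2ccccc2F)[CH2:2]1`. As drawn, from left to right, this step is a 1,3-dipolar cycloaddition of a nitrile sulfide to an alkene. In the left-hand molecule, C9 carries a phenyl ring with a fluorine atom on the ring carbon adjacent to the point of attachment. C9 is joined by a triple bond to N3, and N3 is joined to the terminal sulfur S7. The drawing puts a formal positive charge on N3 and a formal negative charge on S7, so the molecule as a whole is neutral. The partner is a small alkene with a sulfur substituent. Its C6 bears one hydrogen and the methylthio group, whose unlabelled sulfur links C6 to a methyl group. Its C2 is a methylene end with two hydrogens, and C2 and C6 share the double bond. Five labelled atoms take part: three from the nitrile sulfide and two from the alkene. The drawing pairs them in one definite way. C9-C2 forms between the aryl-bearing carbon and the methylene end, and S7-C6 forms between the terminal sulfur and the carbon that bears the methylthio group. C9-N3, a triple bond as drawn, drops to a double bond, and C2-C6 drops to a single bond. The equation gives the two ends of the step and assigns no sequence to these changes. The product is a new five-membered ring, with C9 bearing the aryl group, C6 bearing the methylthio group in a drawn configuration, and N3 and S7 formally neutral. Both barriers count from the separated molecules, at B3LYP-D3(BJ)/def2-SVP in the gas phase, with geometries and harmonic frequencies of that level; in this class two molecules meet at the saddle point. Added here is the change in zero-point energy, the energy that a molecule's vibrations keep even at absolute zero. This reaction's barrier: 4.5 kcal/mol in electronic energy, 5.3 kcal/mol with zero-point energy; the correction is +0.8 kcal/mol. In the 491 reactions counted for this class the median correction is +1.0 kcal/mol, four in five from +0.7 kcal/mol to +1.3 kcal/mol. For a further reaction of the class: its electronic barrier plus 1.0 kcal/mol, margin 0.3 kcal/mol: enough in at least four of five counted reactions. Here: 4.5 kcal/mol plus 1.0 kcal/mol makes 5.5 kcal/mol, against 5.3 kcal/mol computed: 0.2 kcal/mol apart, inside the margin.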